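Question: which numbers can be quoted as the barrier of the step between `CC=C=O` and `COC(=O)OCC=O`, and what kind of energy stands behind each?

In `C[CH:1]=[C:3]=O`, C1 carries a methyl group and a hydrogen and is doubly bonded to C3, and C3 is doubly bonded to an oxygen. In `COC(=O)OC[CH:6]=[O:2]`, C6 carries a hydrogen, is doubly bonded to O2 and stands next to a methylene group, whose oxygen leads on to a methyl carbonate group. In `COC(=O)OC[C@@H:6]1[C@H:1](C)[C:3](=O)[O:2]1`, C1-C6 is a new bond and C3-O2 is a new bond, while C1-C3 drops to a single bond and C6-O2 drops to a single bond. The product holds a four-membered ring. The methyl group and the carbonate side chain both stay on their carbons.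

As drawn, from left to right, this step is a [2+2] cycloaddition of a ketene with a carbonyl compound to a beta-lactone.

How high is the saddle point of this step above the two molecules? What happens to that number as zero-point energy, enthalpy and free energy are brought in? What do the treatment of low modes and the standard state do to it?

Throughout, the level is ωB97M-V/def2-TZVP//B3LYP-D3(BJ)/def2-SVP in the gas phase and the energies are given in electronic energy, unless something else is named; a barrier is counted from the separated molecules. The bare electronic energy comes first: the calculation finds a 21.9 kcal/mol barrier in electronic energy above the separated molecules at ωB97M-V/def2-TZVP//B3LYP-D3(BJ)/def2-SVP in the gas phase. Zero-point energy is the next kind, with a 23.7 kcal/mol barrier in electronic energy with zero-point energy above the separated molecules at ωB97M-V/def2-TZVP//B3LYP-D3(BJ)/def2-SVP in the gas phase. As a shift, going from electronic energy to electronic energy with zero-point energy at B3LYP-D3(BJ)/def2-SVP in the gas phase raises the barrier, counted from the separated molecules, by 1.8 kcal/mol. Enthalpy then stands at a 22.9 kcal/mol barrier in enthalpy above the separated molecules at ωB97M-V/def2-TZVP//B3LYP-D3(BJ)/def2-SVP in the gas phase.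

Free energy comes next, and the harmonic treatment gives a 36.4 kcal/mol barrier in free energy (harmonic, 1 atm) above the separated molecules at ωB97M-V/def2-TZVP//B3LYP-D3(BJ)/def2-SVP in the gas phase. As a shift, going from electronic energy to free energy (harmonic, 1 atm) at B3LYP-D3(BJ)/def2-SVP in the gas phase raises the barrier, counted from the separated molecules, by 14.5 kcal/mol.

The treatment of low modes after Grimme gives each vibration an entropy between that of a harmonic oscillator and that of a free rotor, closer to the rotor the softer the vibration, while zero-point energy and enthalpy stay harmonic. With this treatment the calculation arrives at a 37.2 kcal/mol barrier in free energy (low modes after Grimme, 1 atm) above the separated molecules at ωB97M-V/def2-TZVP//B3LYP-D3(BJ)/def2-SVP in the gas phase. As a shift, going from electronic energy to free energy (low modes after Grimme, 1 atm) at B3LYP-D3(BJ)/def2-SVP in the gas phase raises the barrier, counted from the separated molecules, by 15.2 kcal/mol.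

The standard state remains. On the molar scale, the harmonic treatment gives a 34.6 kcal/mol barrier in free energy (harmonic, 1 M) above the separated molecules at ωB97M-V/def2-TZVP//B3LYP-D3(BJ)/def2-SVP in the gas phase. As a shift, going from electronic energy to free energy (harmonic, 1 M) at B3LYP-D3(BJ)/def2-SVP in the gas phase raises the barrier, counted from the separated molecules, by 12.6 kcal/mol. The treatment of low modes on the same scale gives a 35.3 kcal/mol barrier in free energy (low modes after Grimme, 1 M) above the separated molecules at ωB97M-V/def2-TZVP//B3LYP-D3(BJ)/def2-SVP in the gas phase. As a shift, going from electronic energy to free energy (low modes after Grimme, 1 M) at B3LYP-D3(BJ)/def2-SVP in the gas phase raises the barrier, counted from the separated molecules, by 13.4 kcal/mol.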